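`C/[CH:2]=[CH:9]/[CH+]/[CH:6]=[CH:8]/c1ccccc1`

The chain carries a different group at each end: a methyl group on C2 and a phenyl group on C8, with a formal positive charge drawn on the unlabelled central carbon. The step as drawn is `C/[CH:2]=[CH:9]/[CH+]/[CH:6]=[CH:8]/c1ccccc1>>C[C@@H:2]1[CH+:9]C=[CH:6][C@H:8]1c1ccccc1`.

The step drawn here, read from left to right, is a 4 pi electrocyclic ring closure of a pentadienyl cation.

Which bonds have to change? C2-C8 forms. C2-C9 drops to a single bond, and so does C6-C8, while the bond between C6 and the unlabelled central carbon rises to a double bond. The product holds a five-membered carbon ring, and its formal positive charge is drawn on C9, the ring neighbour of the methyl-bearing C2.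

How close have the two chain ends come at the saddle point? The calculation locates a structure with a single imaginary frequency of 396i cm-1, and this transition state has C2-C8 measuring 1.98 Å at the transition state. The closed ring has C2-C8 measuring 1.56 Å at the product end of the path.

How far has each bond travelled by then? Charges are IAO charges and bond orders are Wiberg bond orders in the IAO basis, at B3LYP-D3(BJ)/def2-SVP. The transition state has C2-C8 with a bond order of 0.49 at the transition state, alongside C2-C9 with a bond order of 1.31 and C6-C8 with a bond order of 1.22. For the new bond, C2-C8 has made 50% of its change in bond order. Where does that put the saddle point between the two ends of the path? The transition state is central, and along the path the bonds change in one stage.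

Do the two chain ends, with their different groups, take on different charges as they meet? The reactant has C2 with a charge of 0.00 e at the reactant end of the path and C8 with a charge of 0.00 e. The transition state has C2 with a charge of -0.05 e at the transition state and C8 with a charge of -0.06 e.

How high is the climb to this point? Barriers are counted from the reactant at its lowest located minimum; unless something else is named they are given in electronic energy, in the gas phase, at ωB97M-V/def2-TZVP//B3LYP-D3(BJ)/def2-SVP. The calculation gives a barrier of 16.3 kcal/mol in electronic energy above the reactant at its lowest located minimum at ωB97M-V/def2-TZVP//B3LYP-D3(BJ)/def2-SVP in the gas phase.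

What does a surrounding continuum do to the climb? Going from the gas phase to the SMD (solvation model based on density) continuum model of toluene at B3LYP-D3(BJ)/def2-SVP, in electronic energy, lowers the barrier, counted from the reactant at its lowest located minimum, by 2.4 kcal/mol. Going from the gas phase to the SMD (solvation model based on density) continuum model of acetonitrile at B3LYP-D3(BJ)/def2-SVP, in electronic energy, lowers the barrier, counted from the reactant at its lowest located minimum, by 5.1 kcal/mol.

Where does the step end, once the ring has closed? The cyclic cation lies at a reaction energy in electronic energy between the separate, relaxed molecules of the two sides at ωB97M-V/def2-TZVP//B3LYP-D3(BJ)/def2-SVP in the gas phase that comes to 5.0 kcal/mol.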